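`COC(=O)Oc1ccc(/[C:6](=[N:1]\C)[N:2]=[N+:9]=[N-:3])cc1`

Which bonds have to be made and broken here? You are looking for N1-N3, C6-N2, N1-C6 and N2-N9, so read them off the reaction as drawn: `COC(=O)Oc1ccc(/[C:6](=[N:1]\C)[N:2]=[N+:9]=[N-:3])cc1>>COC(=O)Oc1ccc(-[c:6]2[n:1](C)[n:3][n:9][n:2]2)cc1`. As drawn, from left to right, this step is an azide-tetrazole ring closure.

What do you have on the left? One molecule, an azide: three nitrogens in a row, N2, N9 and N3, with N2 attached to C6. That same carbon has a double bond to N1, which makes it an imine carbon and N1 an imine nitrogen. Where are the formal charges? N9 bears a plus and the terminal N3 bears a minus, and the molecule as a whole is neutral.

What do you have on the right? Again one molecule, now a tetrazole. Its ring has five atoms, one carbon and four nitrogens, and the drawing shows no formal charge on any of them.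

Now take the bonds. One bond forms: N1-N3, joining the imine nitrogen to the terminal nitrogen of the azide, and it closes the ring. Which bond is lost? You will find none marked as broken. C6-N2 rises to a double bond, and N1-C6 and N2-N9 each drop to a single bond.

What sits at the reacting atoms? N1 carries a methyl group. C6 carries a benzene ring, and para to C6 on that ring stands a methyl carbonate group. N3 carries no substituent at all.

Everything here is at B3LYP-D3(BJ)/def2-SVP in the gas phase, the geometries and harmonic frequencies too; in this class one molecule becomes another; each reaction energy is the difference between the reactant and the product, each at its lowest located minimum: what the product side has, less what the reactant side has. The electronic reaction energy of this step, -18.1 kcal/mol, becomes -16.4 kcal/mol with zero-point energy: the correction amounts to +1.7 kcal/mol. Every vibration keeps some energy even at absolute zero, its zero-point energy; no molecule is gained or lost here, so the correction reflects stiffer or softer vibrations, not more or fewer of them. Whatever the class, over 14,077 computed steps in which one molecule becomes another, the largest with 26 non-hydrogen atoms, the median correction is 0.0 kcal/mol, four in five from -0.9 kcal/mol to +1.8 kcal/mol; for any such step of a class not counted here the electronic reaction energy stands as the estimate; margin 1.8 kcal/mol. Among 401 counted steps of this class the median correction is +1.0 kcal/mol; +0.9 kcal/mol to +1.7 kcal/mol holds four in five; the step told here stands at the upper end of that range. The reaction energy with zero-point energy of a further step of this class is estimated by its electronic reaction energy plus 1.0 kcal/mol, the margin being 0.7 kcal/mol, as far as that range reaches from the median; a margin here is on the correction alone, not on the reaction energy's own accuracy. Here the rule by the count of molecules leaves -18.1 kcal/mol as it stands, and the calculation gives -16.4 kcal/mol: a gap of 1.7 kcal/mol, inside that rule's margin of 1.8 kcal/mol. The class's rule yields -18.1 kcal/mol plus 1.0 kcal/mol, that is -17.1 kcal/mol, and leaves 0.7 kcal/mol to the computed -16.4 kcal/mol: inside the class's margin of 0.7 kcal/mol; the nearer estimate is the class's.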